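One ester, two alkenes. The Z-alkene path is drawn as `CC(=O)[CH2:1][C@@H:2](C(F)(F)F)[O:4][CH:3]=[O:6]>>CC(=O)/[CH:1]=[CH:2]\C(F)(F)F.[O:4]=[CH:3][OH:6]`, and the E-alkene path as `CC(=O)[CH2:1][C@H:2](C(F)(F)F)[O:4][CH:3]=[O:6]>>CC(=O)/[CH:1]=[CH:2]/C(F)(F)F.[O:4]=[CH:3][OH:6]`. The two drawings of the ester differ in the configuration written at C2 and are mirror images, but either enantiomer can take either path. In each of them C1 carries the acetyl group and the hydrogen H1, and C2 carries the trifluoromethyl group and O4. O4 is bonded to C3, and C3 is doubly bonded to O6.

The bond changes as drawn are the same on both paths. H1-O6 forms, while H1-C1 and C2-O4 break. C1-C2 rises to a double bond, O4-C3 rises to a double bond, and C3-O6 drops to a single bond. Read together, these changes carry H1 from C1 to O6 and detach the unit of O4, C3 and O6 from C2. O4 ends as the carbonyl oxygen of formic acid, `[O:4]=[CH:3][OH:6]`, and O6 as its hydroxyl oxygen.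

The fork lies in the alkene that stays behind, and the paths go by its name. The Z-alkene path ends in `CC(=O)/[CH:1]=[CH:2]\C(F)(F)F`, with the acetyl and trifluoromethyl groups on one side of C1-C2. The E-alkene path ends in `CC(=O)/C=C/C(F)(F)F`, with these groups on opposite sides. How high is the barrier on each path? How do the two reaction energies compare?

Each path passes through a transition state in which the reacting atoms C1, C2, O4, C3, O6 and H1 form a ring of six atoms. Both transition states are s-cis: the non-reacting carbonyl group on C1 has its oxygen on the same side of its bond to C1 as the forming double bond C1-C2.

Energies now enter under one convention: unless something else is named, an energy here is an electronic energy at ωB97M-V/def2-TZVP on geometries from B3LYP-D3(BJ)/def2-SVP in the gas phase and a barrier is counted from the reactant at its lowest located minimum. On the height of the two barriers, from the Z-alkene path to the E-alkene path the barrier in electronic energy above the reactant at its lowest located minimum at ωB97M-V/def2-TZVP//B3LYP-D3(BJ)/def2-SVP in the gas phase goes down by 6.6 kcal/mol, from 52.2 kcal/mol to 45.6 kcal/mol. With both barriers in the text, the E-alkene path is favoured over the Z-alkene path, of the paths computed.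

What tells the two transition states apart? Bonds and charges are read on one footing: the charges are IAO charges and the bond orders are of Wiberg's kind, in the IAO basis, at B3LYP-D3(BJ)/def2-SVP. The two paths are about the same in the H1-O6 distance, the H1-C1 distance, the C2-O4 distance, the charge on H1, the charge on C1, the charge on C2, the charge on O4 and the charge on O6, all at the transition state.

The next question concerns each path on its own. Does the loss of C2-O4 keep pace with the transfer of H1? At the Z-alkene transition state, C2-O4 is less advanced than H1-O6, and at the Z-alkene transition state, C2-O4 is less advanced than H1-C1. Turning to the second path, at the E-alkene transition state, H1-C1 and H1-O6 are about equally far along. At the E-alkene transition state, C2-O4 is less advanced than H1-O6, and H1-C1 is further along than C2-O4 at the E-alkene transition state.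

Where does each transition state stand between its two ends? The Z-alkene transition state is late, and the E-alkene transition state is central.

What of the two product sides, once the molecules have parted? The calculation gives a reaction energy of 22.9 kcal/mol in electronic energy between the separate, relaxed molecules of the two sides at ωB97M-V/def2-TZVP//B3LYP-D3(BJ)/def2-SVP in the gas phase on the Z-alkene path. Next comes a reaction energy of 17.8 kcal/mol in electronic energy between the separate, relaxed molecules of the two sides at ωB97M-V/def2-TZVP//B3LYP-D3(BJ)/def2-SVP in the gas phase on the E-alkene path. Side by side, the reaction energy in electronic energy between the separate, relaxed molecules of the two sides at ωB97M-V/def2-TZVP//B3LYP-D3(BJ)/def2-SVP in the gas phase on the Z-alkene path, 22.9 kcal/mol, is higher than that on the E-alkene path, 17.8 kcal/mol.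

A second pair of barriers stands beside the first: the barrier in electronic energy above the reactant at its lowest located minimum at B3LYP-D3(BJ)/def2-SVP in the gas phase on the E-alkene path, 41.8 kcal/mol, is lower than that on the Z-alkene path, 48.1 kcal/mol.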